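What stands on the reacting atoms as drawn? The reactant `c1ccc(-c2ccccc2[C:3]2=[CH:5][C:1](=[O:2])[C:4](=[O:10])[O:8]2)cc1` holds a five-membered ring with one oxygen in it. Its ring runs from C3 through C5, C1, C4 and O8 back to C3. C3 carries a phenyl ring, and the ring position next to that link bears a second phenyl ring. C5 bears one hydrogen. C1 and C4 are adjacent carbonyl carbons, joined by C4-C1, with O2 on C1 and O10 on C4. O8 links C4 to C3. Neither phenyl ring has an atom among the bonds that change.

What does the arrow connect? The reaction as drawn is `c1ccc(-c2ccccc2[C:3]2=[CH:5][C:1](=[O:2])[C:4](=[O:10])[O:8]2)cc1>>c1ccc(-c2ccccc2[C:3]([CH:5]=[C:1]=[O:2])=[O:8])cc1.[C-:4]#[O+:10]`. The step drawn here, read from left to right, is a loss of carbon monoxide from a furan-2,3-dione to an alpha-oxoketene.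

Which bonds are cut? Two bonds break, O8-C4 and C4-C1, and both are ring bonds of C4. C4 departs with O10 as its sole partner. C4-O10 rises to a triple bond, and the free molecule `[C-:4]#[O+:10]` has a formal negative charge on C4 and a formal positive charge on O10.

What becomes of the atoms left behind? They form an open chain, the ring having lost C4. O8-C3 rises to a double bond, and O8, a ring oxygen in the reactant, is now a carbonyl oxygen on C3. C5-C3 drops to a single bond. C1-C5 rises to a double bond. O2-C1 is drawn as a double bond on both sides of the arrow.

What is new in the product? In `[O:2]=[C:1]=[CH:5][C:3](=[O:8])c1ccccc1-c1ccccc1`, C1 bears two double bonds, to C5 and to O2, and has no third neighbour. C3 is now a ketone carbon that bears O8, C5 and the phenyl ring.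

Counted from the reactant at its lowest located minimum: electronic energies, gas phase, geometries from B3LYP-D3(BJ)/def2-SVP throughout. 28.6 kcal/mol at B3LYP-D3(BJ)/def2-SVP, 25.2 kcal/mol at B3LYP-D3(BJ)/def2-TZVP: this step's barrier moves by -3.4 kcal/mol between the two. Among the 219 steps of its class computed alike the median move is -3.4 kcal/mol; between -4.3 kcal/mol and -2.9 kcal/mol lie eight of ten: this step lies inside that span. Add the class's median to a barrier at B3LYP-D3(BJ)/def2-SVP: in eight of ten or more of these steps the sum lay within 0.9 kcal/mol of the barrier at B3LYP-D3(BJ)/def2-TZVP; on a next step of the class allow for as much. Held against this step: the sum, 25.2 kcal/mol, lies 0.0 kcal/mol from the barrier at B3LYP-D3(BJ)/def2-TZVP, 25.2 kcal/mol: inside the allowance.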